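What sits on and next to the reacting atoms can be read from the drawing: `CO[c:3]1c(=O)o[cH:4][cH:2][cH:8]1.C[C:1]#[CH:7]>>CO[C@@:3]12C(=O)O[C@@H:4]([CH:2]=[CH:8]1)[C:1](C)=[CH:7]2`.

The step drawn here, read from left to right, is a Diels-Alder reaction of a 2-pyrone with an alkyne.

What does the pyrone bring? It is a six-membered lactone ring with a methoxy group on the carbon beside the carbonyl carbon. That carbon is C3, one reacting atom. Its neighbours are the carbonyl carbon and C8. The other reacting atom, C4, carries a hydrogen and is bonded to the ring oxygen and to C2. C8 and C2 each carry a hydrogen.

What does the alkyne bring? It is propyne: C1 carries the methyl group and C7 carries a hydrogen.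

Which bonds are new? C3-C7 forms, joining the methoxy-bearing carbon to the hydrogen-bearing alkyne carbon. C4-C1 forms, joining the carbon next to the ring oxygen to the methyl-bearing alkyne carbon. No bond breaks.

What becomes of the bonds between? C3-C8 drops to a single bond, and C2-C4 drops to a single bond. C8-C2 rises to a double bond. C7-C1, triple in the alkyne, is double in the product.

What is the product? It is a bridged bicycle with C3 and C4 as bridgeheads, linked by three two-atom bridges: the carbonyl carbon with the ring oxygen, C8 with C2, and C7 with C1.

By reaction energy is meant the difference between the separate, relaxed molecules of the two sides; all energies are electronic energies in the gas phase; one set of geometries, optimised at B3LYP-D3(BJ)/def2-SVP, serves both levels.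

For this step the calculation gives a reaction energy of -30.6 kcal/mol at M06-2X/def2-TZVP and of -35.9 kcal/mol at ωB97M-V/def2-TZVP: the reaction energy shifts by -5.3 kcal/mol.

For this class (389 counted steps), shifts run from -5.9 kcal/mol to -4.3 kcal/mol in eight cases of ten, with a median of -4.9 kcal/mol; among those counted, this step lies inside that span.

For a further step of this class, take 4.9 kcal/mol off its reaction energy at M06-2X/def2-TZVP to estimate the one at ωB97M-V/def2-TZVP, allowing 1.0 kcal/mol (how far that span reaches from its median); it is the shift's spread that the margin measures: how near either level comes to the true value is another matter.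

On this step: -30.6 kcal/mol less 4.9 kcal/mol gives -35.5 kcal/mol, against -35.9 kcal/mol at ωB97M-V/def2-TZVP, 0.4 kcal/mol away, inside the margin.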